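`[H]/N=C(\C)[N:3](N)[O:6][CH3:9]`

Question: how high is the barrier for the shift of the methyl group from O6 to N3 in `[H]/N=C(\C)[N:3](N)[O:6][CH3:9]`, and what does the transition state look like?

On seeing the structures, the forecaster thought of a methyl group that would have to hang over both heteroatoms at once. The drawn structures show what has to happen. C9 is bonded to O6 in the reactant, and O6 is bonded directly to N3. N3 also carries an amino group and the carbon of the imine unit. In the product `[H]/N=C(\C)[N+:3]([CH3:9])(N)[O-:6]` the methyl carbon sits on N3, which now has a formal positive charge, and O6 has a formal negative charge. The bond C9-O6 breaks and the bond C9-N3 forms. C9, O6 and N3 make up a ring of three atoms at the transition state.

The forecaster reasoned that such a tight arrangement would force a front-side substitution at carbon, with the methyl group partly bonded to both neighbours. It reasoned that this geometry would be distorted and poorly stabilized. The forecaster argued that the amino group and the imine carbon on N3 might help N3 to take up the methyl group and the positive charge, but was probably mistaken at least about the imine carbon, which withdraws electron density from N3. It thought that this supposed help would fall short of rescuing a step that separates charge with no solvent around. The barrier was therefore expected to be high. The forecaster held that the charge-separated product should lie above the reactant, so that the transition state should look like the product. It expected the new bond to nitrogen to be advanced and the bond to oxygen to be stretched. Both partial bonds were expected to be alike in length, and the forming one was guessed to be the shorter of the two.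

Now the calculation, beginning with the geometry. It starts from C9-O6 at 1.42 Å at the reactant end of the path, and it ends with C9-N3 at 1.50 Å at the product end of the path. Between these ends, the path has a single stage. At the saddle point the calculation gives lengths of 1.81 Å for C9-N3 and 1.90 Å for C9-O6 at the transition state.

How far have the two bonds changed there? For this question, the bond orders are of Wiberg's kind, in the IAO basis and the charges are IAO charges, at B3LYP-D3(BJ)/def2-SVP. The calculation gives a C9-N3 bond order of 0.48 at the transition state and a C9-O6 bond order of 0.37. By this measure C9-N3 has covered 51% of the way to its product bond order, and C9-O6 has covered 65% of the way to its product bond order. Over both bonds, the two forming and breaking bonds have made 58% of their change in bond order on average. The calculation also gives a synchronicity of 0.88 at the transition state.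

Where does the charge go on the way to the saddle point? The calculation finds O6 with a charge of -0.30 e at the reactant end of the path and O6 with a charge of -0.56 e at the transition state. For the nitrogen it finds N3 with a charge of 0.05 e at the reactant end of the path and N3 with a charge of 0.16 e at the transition state. The migrating carbon appears as C9 with a charge of -0.19 e at the reactant end of the path and as C9 with a charge of -0.15 e at the transition state.

The energies come next, and what follows is electronic energy at ωB97M-V/def2-TZVP on geometries from B3LYP-D3(BJ)/def2-SVP in the gas phase wherever nothing else is named, with each barrier counted from the minimum at the reactant end of the path. The calculation gives a 75.1 kcal/mol barrier in electronic energy above the minimum at the reactant end of the path at ωB97M-V/def2-TZVP//B3LYP-D3(BJ)/def2-SVP in the gas phase. For the whole step it gives a reaction energy of 15.2 kcal/mol in electronic energy between the minima at the two ends of the path at ωB97M-V/def2-TZVP//B3LYP-D3(BJ)/def2-SVP in the gas phase.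

The guesses can now be taken one by one. On the forming bond, the blind forecast of 1.95 Å for C9-N3 at the transition state came out 0.14 Å too long, which counts as a hit. On the breaking bond, the forecast of 1.98 Å for C9-O6 came out 0.08 Å too long, which counts as a hit. On the place of the saddle point along the path, the blind forecast that the transition state would be late does not hold: the saddle point is central. On the height of the climb, the blind forecast of 58.0 kcal/mol for the barrier in electronic energy above the minimum at the reactant end of the path at ωB97M-V/def2-TZVP//B3LYP-D3(BJ)/def2-SVP in the gas phase came out 17.1 kcal/mol too low.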